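Which of the two new bonds gets there first? I start from the step as drawn: `CC(=O)[C:8]#[N+:5][O-:6].N#CC[N:1]=[CH2:9]>>CC(=O)[C:8]1=[N:5][O:6][CH2:9][N:1]1CC#N`. The step drawn here, read from left to right, is a 1,3-dipolar cycloaddition of a nitrile oxide to an imine. Partner A is `CC(=O)[C:8]#[N+:5][O-:6]`, which bears N5, O6 and C8, and partner B is `[CH2:9]=[N:1]CC#N`, which bears N1 and C9.

I read the drawing and commit to it. Partner A brings the chain of C8, N5 and O6. Partner B brings N1 and C9. C8 meets N1 and O6 meets C9, so a ring closes. Two bonds form: C8-N1 and O6-C9. No bond breaks as drawn. N1-C9 drops to a single bond. C8-N5 goes from a triple to a double bond. The product holds a five-membered ring. Its atoms run C8, N5, O6, C9, N1. The acetyl group sits on C8. N1 carries a methylene with the cyano group on it. C9 is a bare methylene end.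

Now the saddle point. How far apart are the ends of the two new bonds? Here I find C8-N1 at 2.02 Å and O6-C9 at 2.72 Å at the transition state. Against that stand C8-N1 measuring 1.39 Å at the product end of the path and O6-C9 measuring 1.43 Å.

Distances alone leave me short, so I turn to bond orders. Charges are IAO charges and bond orders are Wiberg bond orders in the IAO basis, at B3LYP-D3(BJ)/def2-SVP. The calculation has C8-N1 with a bond order of 0.32 at the transition state and O6-C9 with a bond order of 0.11. C8-N1 stands at 29% of its change in bond order, and O6-C9 stands at 11% of its change in bond order. That settles my opening question: along the path O6-C9 lags behind C8-N1. The path runs in two stages through a single transition state, with no minimum between them. And the old framework? I see C8-N5 with a bond order of 2.02 at the transition state, N1-C9 with a bond order of 1.83 and N5-O6 with a bond order of 1.44. Where on the path does this structure lie? On average the two forming bonds stand at 20% of their change in bond order, and the transition state is early.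

Which partner gives electrons? Partner B has given up 0.13 e of charge at the transition state, and partner A has taken up 0.13 e of charge at the transition state. I check the orbitals next. The gap from the HOMO of partner A to the LUMO of partner B at B3LYP-D3(BJ)/def2-SVP, 6.5 eV, is larger than the gap from the HOMO of partner B to the LUMO of partner A at B3LYP-D3(BJ)/def2-SVP, 5.5 eV.

Now the cost. Energies are given in electronic energy at ωB97M-V/def2-TZVP//B3LYP-D3(BJ)/def2-SVP in the gas phase, unless something else is named, and a barrier is counted from the complex of the two partners. The climb comes out as a 15.1 kcal/mol barrier in electronic energy above the complex of the two partners at ωB97M-V/def2-TZVP//B3LYP-D3(BJ)/def2-SVP in the gas phase.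

What does it take to bend each partner into shape? The electronic distortion energy of partner A at B3LYP-D3(BJ)/def2-SVP in the gas phase, 15.5 kcal/mol, is larger than that of partner B, 1.1 kcal/mol. Set against this I have an electronic interaction energy of -13.5 kcal/mol between the two distorted partners at the transition state at B3LYP-D3(BJ)/def2-SVP in the gas phase.

One question remains: where does the step end? The path closes with a reaction energy in electronic energy between the minima at the two ends of the path at ωB97M-V/def2-TZVP//B3LYP-D3(BJ)/def2-SVP in the gas phase that comes to -42.3 kcal/mol.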